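`C[O:9][C:3](C)(O)[CH:5](C)[C:8]#N`

Note to self, start from the ring: at the saddle point the reacting atoms C3, C8, C5 and O9 form a ring of four atoms, and each bond that changes is one side of it. The step as drawn: `C[O:9][C:3](C)(O)[CH:5](C)[C:8]#N>>C[O:9][CH:5](C)[C:3](C)(O)[C:8]#N`. In this step a carbon-carbon bond forms, a carbon-oxygen bond forms, a carbon-carbon bond breaks and a carbon-oxygen bond breaks; the steps of its class, steps that start from one molecule, taken from two public data sets and computed anew, all share this pattern of bonds between the same elements. For the class it counts which bonds change and which of them share an atom, nothing else in the molecule; no member has more than 10 non-hydrogen atoms.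

Reactant and product are open-chain isomers with nine non-hydrogen atoms each. In the reactant, C3 carries four substituents: a methyl group, a hydroxyl group, the methoxy oxygen O9 and its neighbour C5. That puts two oxygens on the one carbon. O9 has a methyl group as its other partner. C5 carries one hydrogen, a methyl group and C8, which is the carbon of the cyano group. Two bonds break: C3-O9, which takes the methoxy oxygen off C3, and C5-C8, which takes the cyano group off C5. Two bonds form: C3-C8 and C5-O9. New in the product, C3 bears the cyano group next to its hydroxyl and methyl groups, with C8 as the point of attachment. C5 now bears the methoxy group through O9, next to its hydrogen and methyl group.

Measured from the minimum at the reactant end of the path, the two barriers share one level, B3LYP-D3(BJ)/def2-SVP, which also gave geometries and harmonic frequencies; the gas counts as ideal, 1 atm, 298.15 K; in this class one molecule passes through the saddle point. A Gibbs free energy of activation adds to the electronic barrier the changes in zero-point energy, thermal enthalpy and, times minus the temperature, entropy. In electronic energy the barrier is 86.1 kcal/mol, in free energy 81.9 kcal/mol: this step's correction comes to -4.2 kcal/mol. A lone molecule gives up neither its translation nor much of its rotation on the way up, so the entropy term stays small: -1.8 kcal/mol. Counted over 92 of the class's steps, the correction has a median of -4.9 kcal/mol; the middle four fifths reach from -6.5 kcal/mol to -2.4 kcal/mol; the step told here lies inside that range. To estimate a further step of this class, take 4.9 kcal/mol off its electronic barrier and expect to be within 2.5 kcal/mol, as for at least four in five counted steps. Applied here the rule yields 81.2 kcal/mol, the calculation 81.9 kcal/mol; that leaves 0.7 kcal/mol, which is inside the margin.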